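The ethoxy member: `C[C:6]#[N+:1][S-:2].CCO[CH:8]=[C:5](C)C>>CCO[C@@H:8]1[C:6](C)=[N:1][S:2][C:5]1(C)C`. The formyl member: `C[C:6]#[N+:1][S-:2].C[C:5](C)=[CH:8]C=O>>C[C:6]1=[N:1][S:2][C:5](C)(C)[C@H:8]1C=O`.

The two reactions drawn here belong to one class: read from left to right, each is a 1,3-dipolar cycloaddition of a nitrile sulfide to an alkene.

Both members use one nitrile sulfide: C6 carries a methyl group and is triply bonded to N1, which has a formal positive charge, and N1 is bonded to S2, which has a formal negative charge. Both also use a trisubstituted alkene with the double bond C8-C5, in which C5 carries two methyl groups and C8 carries one hydrogen. Two bonds form in each reaction: C6-C8 and S2-C5. No bond breaks. C8-C5 drops to a single bond, and the triple bond C6-N1 becomes a double bond. The one group that is changed stands on C8, an atom that gains a bond: the ethoxy member has an ethoxy group there, attached through its oxygen, and the formyl member has a formyl group, attached through its carbon. Each product is a neutral five-membered ring of C6, N1, S2, C5 and C8. In it, C6 carries its methyl group and is doubly bonded to N1, N1 is singly bonded to S2, C5 carries its two methyl groups, and C8 carries one hydrogen and the changed group. C8 is the stereocentre of each product.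

The kind of energy and the medium stay the same throughout: electronic energy, in the gas phase; for either member a barrier is the height above the separated molecules; the energies at both levels rest on the geometries optimised at B3LYP-D3(BJ)/def2-SVP; two barriers that lie 1.0 kcal/mol or less apart count as too close to call.

At B3LYP/def2-SVP the calculation gives 20.1 kcal/mol for the ethoxy member and 12.6 kcal/mol for the formyl member; the gap is 7.5 kcal/mol, and the lower barrier is the formyl member's.

The ethoxy member comes to a barrier of 9.8 kcal/mol at B3LYP-D3(BJ)/def2-SVP, the formyl member to one of 2.8 kcal/mol; the formyl member's is the lower by 7.0 kcal/mol.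

The ethoxy member's barrier moves by -10.3 kcal/mol from B3LYP/def2-SVP to B3LYP-D3(BJ)/def2-SVP, the formyl member's by -9.8 kcal/mol; the gap between the two, counted as the formyl member's barrier less the ethoxy member's, changes from -7.5 kcal/mol to -7.0 kcal/mol, by 0.5 kcal/mol.

For the 522 pairs counted in this class, which 364 reactions make up, a barrier's move has a median size of 9.3 kcal/mol, a gap's move one of 0.6 kcal/mol, and eight of ten gaps move by no more than 1.8 kcal/mol; of the 317 pairs whose gap is called at B3LYP/def2-SVP, the order is kept at B3LYP-D3(BJ)/def2-SVP by 227, turned round by 8 and too close to call for 82; the count holds this pair too.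

When a further pair of the class is taken up, the gap at B3LYP/def2-SVP stands for the gap at B3LYP-D3(BJ)/def2-SVP, give or take 1.8 kcal/mol in eight cases of ten; against a gap's 0.6 kcal/mol, a barrier's own median move is 9.3 kcal/mol: twice as much or more; these numbers are on the change of level alone, not on how true either level is.

With 0.5 kcal/mol, the move of this pair's gap lies within the 1.8 kcal/mol that eight of ten keep; the order of the two holds, with the formyl member the lower at B3LYP/def2-SVP as at B3LYP-D3(BJ)/def2-SVP.

How often such an estimate holds was counted on some computed cases of the class; for further cases it may hold less often.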